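The forecaster's first thought began with this drawing: `COC1=[CH:9][C@H:5]2[N:10]=[N:3][C@:6]1(C)[N:7]=[N:8]2>>COc1[c:6](C)[n:3][n:10][cH:5][cH:9]1.[N:8]#[N:7]`. It pictured the bridge of N7 and N8 leaving as dinitrogen.

The step drawn here, read from left to right, is a retro-Diels-Alder loss of dinitrogen from the bicyclic adduct of an azine and an alkyne.

Read the drawing atom by atom. The six-membered ring runs through C5, C9, the carbon with the methoxy group, C6, N3 and N10. C6 carries the methyl group and C5 carries a hydrogen. The two nitrogens N7 and N8 span the ring from C6 to C5. Two bonds break: C6-N7 and N8-C5. On the right of the arrow stand a six-membered ring with its methyl and methoxy groups still in place, and a molecule of dinitrogen.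

The forecaster reasoned next about what the step would release. It thought an aromatic ring and the triple bond of dinitrogen would make a very large energy gain. The forecaster concluded that a step with so much to gain should reach its saddle point early. The forecaster inferred a figure for the barrier from adducts of this kind that lose dinitrogen and end in an aromatic ring. For the lengths, the forecaster assumed that both carbon-nitrogen bonds would start as ordinary single bonds. An early saddle point should then find them stretched only partway. The forecaster reasoned that a quaternary bridgehead with a methyl group would have a weaker bond to nitrogen than C5 with its hydrogen. It expected C6-N7 to be the longer of the two at the saddle point.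

How far do the two bonds stretch before the bridge lets go, and how high is the climb? The calculation locates a saddle point with a single imaginary frequency of 411i cm-1, and the path runs in one stage.

Take the side with the methyl group. The optimised reactant has a C6-N7 distance of 1.53 Å at the reactant end of the path. The saddle point has a C6-N7 distance of 1.68 Å at the transition state. The forecast of 2.10 Å for C6-N7 is 0.42 Å longer than the calculated value.

What about the side with the hydrogen? The optimised reactant has an N8-C5 distance of 1.52 Å at the reactant end of the path. The saddle point has an N8-C5 distance of 1.68 Å at the transition state. The forecast of 2.00 Å for N8-C5 is 0.32 Å longer than the calculated value. Set side by side, C6-N7 at the transition state, 1.68 Å, and N8-C5, 1.68 Å, are about the same.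

Bond lengths are one gauge of the breaking bonds, and bond orders are another: by bond order is meant the Wiberg bond order in the IAO basis, by charge the IAO charge. The saddle point carries C6-N7 with a bond order of 0.71 at the transition state and N8-C5 with a bond order of 0.72. Elsewhere in the molecule it shows N7-N8 with a bond order of 2.19, N10-N3 with a bond order of 1.83 and C6-N3 with a bond order of 1.02. Around C5 the ring shows C5-N10 with a bond order of 1.04 and C5-C9 with a bond order of 1.09. How far along is the step at this point? Counted over the whole road from reactant to products, the two breaking bonds have made 21% of their change in bond order on average. The blind forecast that the transition state would be early holds: the saddle point is early.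

How do the two sides share the motion? Along the path N8-C5 and C6-N7 change together, and C6-N7 and N8-C5 are about equally far along at the transition state. C6-N7 makes up 46% of the stretching of the two breaking bonds in the imaginary mode, while N8-C5 makes up 54% of the stretching of the two breaking bonds in the imaginary mode.

A quick check of charge at the two bridgeheads is worth making. The reactant has C6 with a charge of 0.13 e at the reactant end of the path and C5 with a charge of 0.00 e. The saddle point has C6 with a charge of 0.13 e at the transition state and C5 with a charge of 0.00 e.

That leaves the question of cost. Unless something else is named, barriers are counted from the reactant at its lowest located minimum and given in electronic energy, in the gas phase, at B3LYP-D3(BJ)/def2-SVP. Over the whole step the calculation has a reaction energy of -62.1 kcal/mol in electronic energy between the separate, relaxed molecules of the two sides at B3LYP-D3(BJ)/def2-SVP in the gas phase. The barrier, counted from the reactant at its lowest located minimum, moves by 0.2 kcal/mol on the way from the gas phase into the SMD (solvation model based on density) continuum model of acetonitrile, at B3LYP-D3(BJ)/def2-SVP, in electronic energy: the two values count as about the same. Other methods on the same structures offer a 0.8 kcal/mol barrier in electronic energy above the reactant at its lowest located minimum at B3LYP/6-31G(d)//B3LYP-D3(BJ)/def2-SVP in the gas phase. A second one offers a 0.9 kcal/mol barrier in electronic energy above the reactant at its lowest located minimum at B3LYP-D3(BJ)/6-31G(d)//B3LYP-D3(BJ)/def2-SVP in the gas phase. A third offers a 2.5 kcal/mol barrier in electronic energy above the reactant at its lowest located minimum at ωB97X-D/def2-SVP//B3LYP-D3(BJ)/def2-SVP in the gas phase. That leaves a 1.0 kcal/mol barrier in electronic energy above the reactant at its lowest located minimum at B3LYP-D3(BJ)/def2-SVP in the gas phase. The blind forecast of 12.0 kcal/mol for the barrier in electronic energy above the reactant at its lowest located minimum at B3LYP-D3(BJ)/def2-SVP in the gas phase lies 11.0 kcal/mol over the calculated value.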